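The forecaster thought about what the two sides of this step ask for.

`COc1c(c(OC)cc(c1)-c1c[cH:2][n:7][c:1]2n1n[c:9]([cH:4]2)-c1cc(C)ccc1)OC.[CH3:6]>>COc1cc(cc(OC)c1OC)C1=C[CH:2]=[N:7][C:1]2N1N=[C:9](c1cccc(C)c1)[C@H:4]2[CH3:6]`.

The change drawn is an attack of a small carbon radical on a ring carbon of a five-membered aromatic ring.

The forecaster reasoned that C4 would take the new bond. It expected the unpaired electron to sit on the neighbouring C1 and to spread through the adjacent nitrogens and the six-membered ring.

How high should the barrier be? The forecaster reasoned that addition would cost aromatic character mainly in the five-membered ring. It thought that ring would hold such character less firmly than a benzene ring. It expected a well-stabilised radical with two nitrogens flanking C1. The forecaster concluded that the step should be clearly exothermic and easier than methyl addition to benzene.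

What might stand in the way? The forecaster judged that polar effects should be small with a nearly neutral methyl radical. It expected C4 to be open to attack with only a hydrogen on it. The aryl group on C9 should twist slightly at a mild cost. The trimethoxyphenyl group should hardly matter.

What does the free energy add? The forecaster reasoned that joining two species at a standard state would lose considerable translational and rotational entropy. It expected that loss to come on top of the electronic barrier.

How long should the forming bond be? The forecaster reasoned that an exothermic radical addition should have an early transition state. It expected the forming bond C4-C6 to be long there.

Now the calculation. The zero is the separate molecules, with gas-phase free energy (low modes after Grimme, 298 K, 1 atm). Behind the structures and energies stands a neural network potential named OrbMol v2.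

What is the balance of the step? The two sides differ by a reaction energy of -9.5 kcal/mol between the isolated, relaxed molecules of both sides.

How high is the saddle point? The step has a barrier of 19.2 kcal/mol. The blind guess of 15.0 kcal/mol for the barrier ended up 4.2 kcal/mol too low. One initial conformer lies behind the barrier.

What do the ring bonds at C4 look like? The calculation returns C1-C4 at 1.38 Å at the reactant end of the path and C4-C9 at 1.40 Å at the start of the path. Beside them stand C1-C4 at 1.41 Å in the transition state and C4-C9 at 1.43 Å in the transition structure. The third picture has C1-C4 of length 1.50 Å in the path's last minimum and C4-C9 at 1.51 Å in the path's last minimum.

And the bonds around N7? The computed structures give N7-C1 of length 1.35 Å at the reactant end of the path and C2-N7 at 1.30 Å in the path's first minimum. Next come N7-C1 at 1.33 Å in the transition state and C2-N7 at 1.31 Å in the transition structure. The remaining pair is N7-C1 at 1.28 Å at the path's end and C2-N7 at 1.38 Å in the path's last minimum.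

The new bond remains. The optimised structure shows C4-C6 of length 1.53 Å at the path's end. Set against it stands C4-C6 at 2.17 Å in the transition structure. The forecast of 2.30 Å for C4-C6 lay 0.13 Å too long. The potential approximates ωB97M-V with def2-TZVPD. To match DFT on similar steps, the energy of the separated reactants was raised by four tenths of a kcal/mol.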